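`CC(C)[C:6]([O:1][CH2:8][CH:3]=[CH2:4])=[S:9]>>CC(C)[C:6](=[O:1])[S:9][CH2:4][CH:3]=[CH2:8]`

`COc1ccc([C:6]([O:1][CH2:8][CH:3]=[CH2:4])=[S:9])cc1>>COc1ccc([C:6](=[O:1])[S:9][CH2:4][CH:3]=[CH2:8])cc1`

Read from left to right, both reactions drawn here are of one class: each is a [3,3] rearrangement of an O-allylic thiono compound to the S-allylic thiolo compound, drawn as one step.

The single change between the two structures is the group on C6: an isopropyl group in the isopropyl member, and a 4-methoxyphenyl group in the 4-methoxyphenyl member, where the methoxy group stands on the ring carbon opposite the one bonded to C6. Nothing else differs. In each reactant C6 is double-bonded to S9 and single-bonded to O1, and O1 carries an allyl unit: the methylene carbon C8, then C3, then the terminal carbon C4, with a double bond between C3 and C4. In both reactions S9-C4 forms and O1-C8 breaks, and the reacting atoms O1, C6, S9, C4, C3 and C8 form a ring of six atoms. C6-O1 rises to a double bond, S9-C6 drops to a single bond, C8-C3 rises to a double bond and C3-C4 drops to a single bond. The varied group is attached directly to C6, a member of that ring. C6 is an end of neither the forming bond nor the breaking bond; its neighbours S9 and O1 are. Each product is a thiolo compound, with the group of its member on C6 and the allyl unit on S9.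

Every barrier below is an electronic energy at B3LYP-D3(BJ)/def2-SVP; each structure is the one optimised in the gas phase, with the solvent model added by a single-point calculation; a gap is called only where it is larger than 1.0 kcal/mol; the two barriers have the same kind of zero: the reactant at its lowest located minimum.

The isopropyl member's barrier stands at 30.1 kcal/mol and the 4-methoxyphenyl member's at 28.6 kcal/mol in the gas phase; the 4-methoxyphenyl member's is the lower by 1.5 kcal/mol.

In a conductor-like polarizable continuum model of acetonitrile, the isopropyl member has a barrier of 28.0 kcal/mol and the 4-methoxyphenyl member one of 26.4 kcal/mol; the gap is 1.6 kcal/mol, and the lower barrier is the 4-methoxyphenyl member's.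

With the change of medium the isopropyl member's barrier moves by -2.1 kcal/mol and the 4-methoxyphenyl member's by -2.2 kcal/mol; the 4-methoxyphenyl member's barrier less the isopropyl member's makes a gap of -1.5 kcal/mol before the change and of -1.6 kcal/mol after, a move of 0.1 kcal/mol.

With 143 pairs of 121 reactions of this class counted, the median size of a barrier's move is 1.6 kcal/mol, that of a gap's move 0.5 kcal/mol; 1.3 kcal/mol or less is the move of eight gaps in ten; counted over the 79 pairs whose gap is called in the gas phase: the same order in the conductor-like model of acetonitrile in 53, the other order in none, too close to call in 26; this pair is among those counted.

For a further pair of this class, the estimate of the gap in the conductor-like model of acetonitrile is the gap in the gas phase, to within 1.3 kcal/mol in eight cases of ten; the barriers themselves move at least twice as far: 1.6 kcal/mol in the median against 0.5 kcal/mol; the 1.3 kcal/mol comes from the spread of the gaps' moves and says nothing of the error of the continuum model.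

Here the gap moves by 0.1 kcal/mol, which is within the allowance of 1.3 kcal/mol; and the order stands: the lower barrier is the 4-methoxyphenyl member's in the gas phase and in the conductor-like model of acetonitrile.

How often such an estimate holds was counted on some computed cases of the class; for further cases it may hold less often.

The members are compared by their chair transition states, and the boat ones are left out.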